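Which groups sit at the reacting atoms of `N[C:6](O)=[O:5].C[O:9][CH:4](C)C>>C[O:9][C:6](N)(O)[O:5][CH:4](C)C`? The carbamic acid `N[C:6](=[O:5])O` has its carbon, C6, flanked by an amino group and a hydroxyl group, and joined by a double bond to O5. In the ether `C[O:9][CH:4](C)C`, O9 links a methyl group to C4, a carbon that bears two methyl groups and one hydrogen. Neither molecule holds a ring as drawn, and neither carries a formal charge.

This step is classed by the bonds that change in it: two carbon-oxygen bonds form, a carbon-oxygen bond breaks and a carbon-oxygen double bond becomes a single bond; the other members are steps that start from two molecules, taken from a public data set and computed anew, that share this pattern. The sorting looks at the changing bonds and at which of them share an atom, at nothing beyond in the molecules; the members hold up to 10 non-hydrogen atoms.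

Which atoms change partners? O9 and C4 part company: C4-O9 breaks. O9 attaches to C6 and takes its methyl group along, and O9-C6 is a new bond. C4 takes up O5 and brings its two methyl groups and its hydrogen to that oxygen, and C4-O5 is a new bond too. C6-O5 drops to a single bond.

What shape do the reacting atoms take on the way? At the saddle point C6, O5, C4 and O9 form a ring of four atoms.

What is new in the product `C[O:9][C:6](N)(O)[O:5][CH:4](C)C`? C6 now bears four single bonds to heteroatoms, among them a methoxy group through O9 and an isopropoxy group through O5.

Barriers from the separated molecules, in electronic energy, in the gas phase, on geometries optimised at B3LYP-D3(BJ)/def2-SVP.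

Between B3LYP/def2-SVP and B3LYP-D3(BJ)/def2-SVP this step's barrier moves by -6.5 kcal/mol: from 80.7 kcal/mol to 74.2 kcal/mol. Its class, 102 steps computed alike, has a median of -4.5 kcal/mol for that change, with eight of ten from -6.0 kcal/mol to -3.7 kcal/mol: this step lies under the lower end of that span. Take the barrier at B3LYP/def2-SVP of a next step computed alike and add the median of its class; the barrier at B3LYP-D3(BJ)/def2-SVP should lie within 1.5 kcal/mol of that: of the steps counted, eight of ten or more bear that out. Taken as it is, this step's barrier at B3LYP/def2-SVP misses the one at B3LYP-D3(BJ)/def2-SVP by 6.5 kcal/mol; with the median added the sum reads 76.2 kcal/mol and misses by 2.0 kcal/mol: outside the allowance. This step belongs to the 102 steps counted.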